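`O=C(C(F)(F)F)/[CH:9]=[S+:4]/[O-:1].COC(=O)OC[C:7]#[CH:6]`

We begin with a ring of five atoms, C9, S4, O1, C6 and C7, and we write the whole reaction beside it: `O=C(C(F)(F)F)/[CH:9]=[S+:4]/[O-:1].COC(=O)OC[C:7]#[CH:6]>>COC(=O)OC[C:7]1=[CH:6][O:1][S:4][C@H:9]1C(=O)C(F)(F)F`. Let us walk round that ring on the board. C9 carries one hydrogen and a carbonyl group with a trifluoromethyl group on it, and C9 is double-bonded to S4. S4 has the formal plus charge, and O1, bonded to S4, has the formal minus charge. In the other molecule C6 is the terminal alkyne carbon with its hydrogen, and C7, triply bonded to C6, bears a methylene group that leads on to the methyl carbonate. Two bonds form, C9-C7 and O1-C6. In the product C9-S4 drops to a single bond, C7-C6 is drawn as a double bond, and S4 is bonded to both O1 and C9, which closes the ring.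

The step drawn here, read from left to right, is a 1,3-dipolar cycloaddition of a sulfine (a thiocarbonyl oxide) to an alkyne. This sulfine has two forms, and this step starts from the one with the larger group on carbon across from the oxygen; its barrier and reaction energy count from that form alone.

Three questions now stand on the board. How high is the saddle point of this step? From which starting point do we count it? How much does the number move when the same structures go to another level?

We need a convention before we write any energy: unless something else is named, an energy here is an electronic energy at ωB97M-V/def2-TZVP on geometries from B3LYP-D3(BJ)/def2-SVP in the gas phase and a barrier is counted from the separated molecules. On that count the calculation gives the step a 20.2 kcal/mol barrier above the separated molecules, in electronic energy at ωB97M-V/def2-TZVP//B3LYP-D3(BJ)/def2-SVP in the gas phase.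

Now the second starting point. The two partners also form a complex at the reactant end of the path, a minimum of its own, and from there we find a 28.0 kcal/mol barrier above the complex of the two partners, in electronic energy at ωB97M-V/def2-TZVP//B3LYP-D3(BJ)/def2-SVP in the gas phase. How far apart do the two zeros lie at the level of the geometry itself? Counted from the complex of the two partners the barrier in electronic energy at B3LYP-D3(BJ)/def2-SVP in the gas phase is 11.2 kcal/mol higher than counted from the separated molecules. The depth of the complex is no sharp number here: in a double-zeta basis close partners borrow each other's basis functions, and that lowers both the complex and the transition state by a few kcal/mol against the separated molecules.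

Now we hold the structures still and change only the method and the basis set. Side by side, one set of structures, the saddle point and the minima on both sides as optimised at B3LYP-D3(BJ)/def2-SVP, gives a barrier in electronic energy above the separated molecules in the gas phase of 7.7 kcal/mol at B3LYP-D3(BJ)/def2-SVP, 7.3 kcal/mol at B3LYP-D3(BJ)/6-31G(d), 13.0 kcal/mol at M06-2X/6-311+G(d,p), 19.9 kcal/mol at M06-2X/def2-TZVP and 20.2 kcal/mol at ωB97M-V/def2-TZVP. We take the levels one at a time against the level of the geometry. First on the board, with B3LYP-D3(BJ)/def2-SVP as the reference, B3LYP-D3(BJ)/6-31G(d)//B3LYP-D3(BJ)/def2-SVP moves the barrier, counted from the separated molecules, by no more than 0.4 kcal/mol, in electronic energy in the gas phase: the two values count as about the same. Next on the board, with B3LYP-D3(BJ)/def2-SVP as the reference, M06-2X/6-311+G(d,p)//B3LYP-D3(BJ)/def2-SVP gives a barrier, counted from the separated molecules, that is 5.3 kcal/mol higher, in electronic energy in the gas phase. And for the third, with B3LYP-D3(BJ)/def2-SVP as the reference, M06-2X/def2-TZVP//B3LYP-D3(BJ)/def2-SVP gives a barrier, counted from the separated molecules, that is 12.2 kcal/mol higher, in electronic energy in the gas phase.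

Where does the step lead? The ring closes and the path reaches the product, `COC(=O)OCC1=COS[C@H]1C(=O)C(F)(F)F`. The path ends with a -47.4 kcal/mol reaction energy between the minima at the two ends of the path, in electronic energy at ωB97M-V/def2-TZVP//B3LYP-D3(BJ)/def2-SVP in the gas phase. The geometry's own level has a -56.4 kcal/mol reaction energy between the minima at the two ends of the path, in electronic energy at B3LYP-D3(BJ)/def2-SVP in the gas phase.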